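What happens to this fluorinated silyl compound, and how high is the barrier?

Start with the groups in the reaction as drawn: `CC[C:2](=[O:6])/[C:8](F)=[C:4](/C)[O:5][SiH:3](C)C>>CC/[C:2]([O:6][SiH:3](C)C)=[C:8](\F)[C:4](C)=[O:5]`. On the left, C2 carries an ethyl group and is double-bonded to O6, which makes it a ketone carbon. Its neighbour C8 carries the fluorine and is double-bonded to C4. C4 carries a methyl group and O5. O5 is bonded to Si3, a silicon with one hydrogen and two methyl groups. Follow the chain O6, C2, C8, C4, O5: three carbons link two oxygens, and the silicon stands on one of these oxygens. As drawn, C2 and O5 stand on the same side of the C8-C4 double bond, so the two oxygens belong to one side of the chain.

Now look at the right-hand structure. The silicon stands on O6, the ketone carbon is C4 with its methyl group, and O5 is the carbonyl oxygen. The double bond between carbons now links C2 and C8, with O6 and C4 on the same side of it. The ethyl group, the fluorine and the methyl group on C4 stay where they were. The two ends of the chain carry different groups, so the product is a different molecule from the reactant.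

Reading the bonds across the arrow, O6-Si3 forms and O5-Si3 breaks. C2-C8 rises to a double bond and C4-O5 rises to a double bond. O6-C2 drops to a single bond and C8-C4 drops to a single bond. All six changes belong to one step, and one saddle point separates the two structures.

How high is that saddle point? Each number in a solvent rests on single points at the gas-phase geometries, in electronic energy at B3LYP-D3(BJ)/def2-SVP, and is set against the gas phase; the barrier is counted from the minimum at the reactant end of the path; up to 0.5 kcal/mol counts as about the same. For this step the calculation finds a barrier of 9.3 kcal/mol in the gas phase. With the conductor-like model, acetonitrile lowers the barrier by 0.6 kcal/mol; toluene lowers it by 0.4 kcal/mol: the second counts as about the same as in the gas phase. With SMD, acetonitrile lowers the barrier by 1.0 kcal/mol; toluene lowers it by 0.4 kcal/mol: the second counts as about the same as in the gas phase. For each solvent the two continuum models, the conductor-like one and SMD, give barriers within 0.5 kcal/mol of each other. By charge is meant the IAO charge. The labelled atoms are, as drawn, the silicon Si3, the oxygens O5 and O6, and the carbons C2, C8 and C4; at them O6-Si3 forms, O5-Si3 breaks, C2-C8 rises to a double bond, C4-O5 rises to a double bond, O6-C2 drops to a single bond and C8-C4 drops to a single bond. At the transition state the labelled atoms bear about as much charge, signs aside, as at the reactant end of the path. In every 100 steps computed alike whose labelled atoms bear about as much charge, signs aside, at the transition state, acetonitrile in the conductor-like model lowers the barrier in 54, raises it in 13 and leaves it about the same in 33: this step belongs to the 54 with the lower barrier; in SMD acetonitrile lowers this step's barrier.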